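In `C[Si](C)(C)C[C:4]#[N+:6][N-:2][C:5](C)=[CH2:1]>>C[Si](C)(C)C[C:4]1=[N:6][N:2]=[C:5](C)[CH2:1]1`, C4-C1 is the one bond to make, and no bond has to break outright. The step drawn here, read from left to right, is a 1,5-electrocyclisation of an N-vinyl nitrile imine. The reactant is an open chain, a nitrile imine in which the carbon end, C4, is triple-bonded to N6. As drawn, N6 carries the formal positive charge and N2 the formal negative charge. C4 bears a trimethylsilylmethyl group. N2 carries the vinyl unit: it is singly bonded to C5, and C5 holds a methyl group and a double bond out to C1, a methylene end with two hydrogens. The product is a five-membered ring with two adjacent nitrogens and two carbon-nitrogen double bonds. The new C4-C1 bond joins the nitrile carbon to the methylene end, which becomes the saturated ring carbon between C4 and C5. C4-N6 is drawn triple on the reactant side and double on the product side. N2-C5 rises to a double bond. C5-C1 drops to a single bond. Both formal charges are gone on the product side. Electronic energies in the gas phase are used throughout; reaction energies are differences between the reactant and the product, each at its lowest located minimum; one set of geometries, optimised at B3LYP-D3(BJ)/def2-SVP, serves both levels. From B3LYP/def2-SVP to B3LYP-D3(BJ)/def2-SVP this step's reaction energy goes from -37.1 kcal/mol to -38.3 kcal/mol: a shift of -1.2 kcal/mol. For this class (133 counted steps), shifts run from -2.1 kcal/mol to -0.7 kcal/mol in eight cases of ten, with a median of -1.5 kcal/mol; among those counted, this step lies inside that span. For a further step in this class, the class's rule gives its reaction energy at B3LYP-D3(BJ)/def2-SVP as the one at B3LYP/def2-SVP less 1.5 kcal/mol, usually to within 0.8 kcal/mol, as far as that span reaches from the median; that margin is on the change of level alone. For this step the rule yields -37.1 kcal/mol less 1.5 kcal/mol, that is -38.6 kcal/mol; the calculation at B3LYP-D3(BJ)/def2-SVP has -38.3 kcal/mol; 0.3 kcal/mol apart, inside the margin.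

How often such an estimate holds was counted on some computed cases of the class; for further cases it may hold less often.

This step's reaction energy is better taken from ωB97M-V/def2-TZVP, which on the same geometries gives -48.6 kcal/mol.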